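Before trusting any barrier, look at what is drawn: `C(c1ccc2c(c1)c(c[nH]2)[C@H]1CC[C@@H](C1)[N:9]1Cc2ccccc2C1)#N.[CH3:1][Cl:2]>>c1c(ccc2[nH]cc(c21)[C@H]1CC[C@H]([N+:9]2([CH3:1])Cc3c(cccc3)C2)C1)C#N.[Cl-:2]`. N9 is a ring nitrogen bonded to three carbons: two methylene carbons of a five-membered ring fused to a benzene ring, and one carbon of a second five-membered ring, made of carbons alone. C1 is a methyl carbon, with three hydrogens and Cl2 as its only neighbours. The cyano group stands on atoms outside the bonds that change. In kind, the step is a substitution of halide by a tertiary amine. Reading the two sides against each other, N9-C1 forms and C1-Cl2 breaks; in the product N9 bears four carbons and a positive formal charge, and Cl2 stands alone as chloride.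

What does anyone mean by the barrier of this step? Which kind of energy is quoted, and from where is it counted? A sceptic needs a convention before accepting a number: the zero is the isolated molecules, in gas-phase electronic energy, if nothing else is said. The origin of the energies and geometries is OrbMol v2, which is a neural network potential.

How high, then, is the saddle point? The computation returns a 23.5 kcal/mol barrier, in electronic energy, above the separate molecules. The path was traced from one starting conformer.

What becomes of that number when the bare electronic energy gives way to a thermal quantity? One term needs a definition here. The treatment of low modes after Grimme gives each vibration an entropy between that of a harmonic oscillator and that of a free rotor, moving toward the rotor as the vibration softens, while zero-point energy and enthalpy stay harmonic. The barrier measured from the separate molecules goes up by 13.3 kcal/mol when free energy (low modes treated after Grimme, 298 K, 1 atm) replaces electronic energy. The saddle point now carries a 36.8 kcal/mol barrier, in free energy, above the isolated molecules.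

One question remains open. Where should the count begin for two partners: with the isolated molecules, or with the minimum that they form with each other? Counting from the partners' complex instead of the isolated molecules adds 5.4 kcal/mol to the electronic barrier. The same saddle point now stands at a 28.9 kcal/mol barrier, in electronic energy, above the two partners' complex. Its remaining figure is a 31.2 kcal/mol barrier, in free energy, above the complex of the two partners. The potential was fitted to ωB97M-V in def2-TZVPD.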